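I start at the reactant end of the path, with two separate molecules and no bond yet between them. This is the step I have to read: `FC(F)[C:7]#[N+:6][S-:5].C[C:9]1=[CH:8]CCC1=O>>C[C@:9]12C(=O)CC[C@H:8]1[S:5][N:6]=[C:7]2C(F)F`

The step drawn here, read from left to right, is a 1,3-dipolar cycloaddition of a nitrile sulfide to an alkene.

I take the left partner. C7 carries a difluoromethyl group and is triple-bonded to N6. N6 carries a formal plus charge. S5 is bonded to N6 and carries a formal minus charge. So S5, N6 and C7 make a chain of three atoms, with charges on two of them.

Now the right partner. It is a ketone in a ring of five atoms. C9 bears a methyl group and is bonded to the carbonyl carbon. C9 and C8 share the double bond of the ring. C8 carries one hydrogen.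

Then the right side of the arrow. C7 is bonded to C9. S5 is bonded to C8. Those are the two bonds that form. C9-C8 drops to a single bond. C7-N6 is drawn as a double bond there, and it was drawn triple on the left. N6 keeps S5 and C7 as its neighbours. The formal charges are gone. C9 now has four carbon neighbours: the methyl carbon, the carbonyl carbon, C8 and C7. A new ring runs through S5, N6, C7, C9 and C8, and it shares one edge with the old ring. The difluoromethyl group, the methyl group and the carbonyl group keep their bonds as drawn.

That much I can read from the drawing. The path I cannot read from it. How high is the barrier? Where in the stretch of bond change does the transition state lie? Does the path have one stage or several? Do the two new bonds change together, or one after the other? How much energy separates the two ends?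

I fix my conventions now. The level is B3LYP-D3(BJ)/def2-SVP in the gas phase and the energies are given in electronic energy, unless something else is named; a barrier is counted from the complex of the two partners. For the bonds I need a measure too: by bond order is meant the Wiberg bond order in the IAO basis.

I walk the path from the reactant end. On the climb I keep my eye on the two new contacts, C7-C9 and S5-C8, and on the energy. 23% into the stretch of the path in which the bonds change, the electronic energy at B3LYP-D3(BJ)/def2-SVP in the gas phase stands at 10.8 kcal/mol above the complex of the two partners; C7-C9 is 2.47 Å long (bond order 0.11), S5-C8 is 2.78 Å long (0.16).

Next I go to the top. Where is it? The transition state comes at 40% of the stretch of the path in which the bonds change. Judged by how far the bond changes have come, the transition state is early.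

How high is it? The step has to cross a barrier of 13.0 kcal/mol in electronic energy above the complex of the two partners at B3LYP-D3(BJ)/def2-SVP in the gas phase. Beside it I set a barrier of 14.9 kcal/mol in electronic energy above the complex of the two partners at ωB97M-V/def2-TZVP//B3LYP-D3(BJ)/def2-SVP in the gas phase.

Is there a second stage to reckon with? The path has a single stage.

Now the question of the two new bonds. S5-C8 reaches half of its change at 53% of the stretch of the path in which the bonds change. C7-C9 reaches half of its change at 55% of that stretch.

Past the top I look at the same two contacts once more, and at the energy. 97% into the stretch of the path in which the bonds change, the electronic energy at B3LYP-D3(BJ)/def2-SVP in the gas phase stands at 21.6 kcal/mol below the complex of the two partners; C7-C9 is 1.59 Å long (bond order 0.91), S5-C8 is 2.07 Å long (0.88). At 97% of that stretch the path is not yet at its end: the energy there lies 10.0 kcal/mol above the minimum at the product end of the path. The step has a reaction energy of -31.6 kcal/mol in electronic energy between the minima at the two ends of the path at B3LYP-D3(BJ)/def2-SVP in the gas phase. For steps of this kind the more reliable ωB97M-V/def2-TZVP puts the reaction energy about 10 kcal/mol lower than B3LYP-D3(BJ)/def2-SVP does, which would make it about -42 kcal/mol for this step.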